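In this step, what do the bonds at the reacting carbon look like at the saddle point, and how high does the barrier lie? The reaction as drawn is `C1(OC(c2ccccc2)OC(=O)C1=Cc1cc(CC)[c:7]([O-:8])c(c1)CC)=O.[CH3:3][Br:5]>>C(=C1C(=O)OC(c2ccccc2)OC1=O)c1cc(CC)[c:7]([O:8][CH3:3])c(CC)c1.[Br-:5]`. The change drawn is a halide displacement at carbon by an aryloxide.

The substrate carries its negative charge on O8, and O8 is bonded to the ring carbon C7. Each ring carbon next to C7 bears an ethyl group. The one other substituent on that benzene ring is a methine carbon, double-bonded to a second, six-membered ring. This second ring holds two oxygen atoms, two carbonyl groups and a phenyl group. In the bromomethane, C3 bears three hydrogens and Br5. Reading across the arrow, one bond forms, O8-C3, and one breaks, C3-Br5. On the product side O8 bears the methyl group, and bromide stands alone with the negative charge. No other bond is drawn as changing.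

That raises four questions. From which direction does O8 meet C3, relative to Br5? How long are the two bonds at the transition state, and what are their bond orders? Which partner gives electrons? What is the barrier?

Begin with the bond being lost. On the reactant side, the computation yields C3-Br5 at 1.96 Å at the start of the path. Now the saddle point: the computed geometry has O8-C3 of length 1.92 Å and C3-Br5 at 2.46 Å in the transition state, with O8-C3-Br5 at 178° in the transition structure. The computed product side has O8-C3 measuring 1.44 Å at the path's product end.

Lengths alone leave the bonding open. For that, the charges and the Wiberg bond orders come from GFN2-xTB. The computed values are O8-C3 with a bond order of 0.40 at the saddle point and C3-Br5 with a bond order of 0.49. C7-O8 is drawn single on both sides of the arrow, and the question is what it shows at the same geometry. The computed structure has C7-O8 with a bond order of 1.35.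

Now the electrons. Across the two partners, the substrate has given up charge at the saddle point, and the bromomethane has taken up charge at the saddle point.

The height of the barrier remains. Both energies and geometries were taken from OrbMol v2, a neural network potential. The measure is gas-phase electronic energy, from the complex of both partners, save where noted. The calculation gives the step a barrier of 20.9 kcal/mol. A single starting conformer underlies the barrier. The potential was built to copy ωB97M-V in def2-TZVPD.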